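Look at this structure: `c1c[cH:6][c:4]([C:3]([NH:1][c:2]2sc(-c3ccc4c(c3)OCCO4)n[n:8]2)=[O:5])[n:9]c1`. Begin at the far end, where a benzene ring is fused to a six-membered ring holding two oxygens. That benzene ring carries a five-membered ring with one sulfur and two neighbouring nitrogens, one of them N8. Walk along that ring to C2, the carbon between the sulfur and N8. C2 is bonded to N1, and N1 also carries H1. N1 is bonded in turn to the carbonyl carbon C3, which bears O5. C3 leads on to C4 of a pyridine ring, and C4 has the ring nitrogen N9 on one flank and C6 on the other.

What happens here is a turn about the bond from carbon to nitrogen of an N-aryl amide. You can now name what turns: the carbonyl with its pyridine swings against N1 with its five-membered ring, and C3-N1 is the axle. On one end of that axle sit O5 and C4, on the other C2 and H1.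

The neural network potential OrbMol v2 supplied coordinates and energies. Which groups change places as you turn the axle? C2 and H1 trade places: C2 is on the side of O5 in the form it leaves, H1 in the form it reaches. How far does the turn carry them? The dihedral angle O5-C3-N1-H1 goes from about 180° through 112° in the transition structure to about 10°. The torsion O5-C3-N1-C2 runs from about 0° in the form it leaves to -119° at the saddle point and to about -165° in the form it reaches.

What does the axle itself do? C3-N1 passes from 1.36 Å in the form it leaves to 1.44 Å at the transition state and to 1.37 Å in the form it reaches. And does N1 keep its three bonds in one plane? In the form it leaves the sum of the three bond angles at N1 is 360°, at the saddle point about 340°, in the form it reaches 360°. At the transition state both groups on N1 lean away from O5, one on each face of the carbonyl plane.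

The drawing also sets H1 beside the pyridine, and you may ask how far it strays from the ring nitrogen. H1···N9 goes from 2.2 Å through 2.8 Å at the transition state to 3.8 Å. Do the bonds on either side of the axle stay put? The departure from flat about N1-C2 moves from about 0° through about 35° at the saddle to about 25°. The departure from flat about C3-C4 is about 0° in the form it leaves, about 10° in the transition state and about 35° in the form it reaches.

OrbMol v2 was fitted to ωB97M-V with def2-TZVPD. What, then, does the whole turn cost?

Barriers count from the first minimum, as gas-phase electronic energy. This step carries a barrier of 21.7 kcal/mol. One starting conformer underlies the barrier. Counted from the start, the final form is 11.4 kcal/mol higher. From the top, that leaves 10.3 kcal/mol for the reverse step. Only one of the two ways over the top was followed.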